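Bonds to make and break, as drawn in `C[N+:6](C)([CH2-:9])[CH2:5][CH2:7]C#N>>C[N:6](C)[CH3:9].N#C[CH:7]=[CH2:5]`: H7-C9 forms, H7-C7 breaks, C5-N6 breaks. As drawn, from left to right, this step is an alpha',beta elimination of a free ammonium ylide over five centres, the ylide carbon taking the beta hydrogen, giving an alkene and a tertiary amine. The reactant `[CH2-:9][N+:6](C)(C)[CH2:5][CH2:7]C#N` carries a formal plus charge on N6, which bears two methyl groups, the methylene carbon C9 and the chain carbon C5. C9 holds the formal minus charge. C5 is a methylene carbon bonded to C7, and C7 holds the cyano group, H7 and a second hydrogen. H7 passes from C7 to C9, which becomes a methyl group in trimethylamine `C[N:6](C)[CH3:9]`, where N6 stands neutral with three methyl groups. C7-C5 rises to a double bond. In acrylonitrile `[CH2:5]=[CH:7]C#N`, the cyano group stands on C7 and C5 is the methylene end. Neither product carries a formal charge. Nothing was optimised in a solvent model: the gas-phase geometries are kept, and the energy in such a model is computed on them as they are; one level serves throughout, B3LYP-D3(BJ)/def2-SVP, and the energies are electronic; the zero of every barrier is the reactant at its lowest located minimum. This step's barrier stands at 8.7 kcal/mol in a conductor-like polarizable continuum model of acetonitrile and at 10.4 kcal/mol in the SMD (solvation model based on density) continuum model of acetonitrile: the change of model shifts the barrier by +1.7 kcal/mol. With 35 steps of this class counted, the shift of the barrier has +1.5 kcal/mol as its median and +1.0 kcal/mol to +1.7 kcal/mol as the span of eight in ten; this step belongs to those counted and lies at the upper edge of that span. Should a further step of the class come up, its barrier in the conductor-like model of acetonitrile plus 1.5 kcal/mol stands for the one in the SMD model of acetonitrile; the margin on that is 0.5 kcal/mol (so far does the span reach from its median); the margin speaks of the shift alone and leaves open whether either model is right. Taking this step as the case, 8.7 kcal/mol plus 1.5 kcal/mol is 10.2 kcal/mol; in the SMD model of acetonitrile the calculation finds 10.4 kcal/mol; the two lie 0.2 kcal/mol apart, inside the margin; without the 1.5 kcal/mol of the rule the gap is 1.7 kcal/mol.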